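Two bonds have to change in `CCC[S:2][O:7][CH2:4][C:1]#[C:9]C>>CCC[S@@:2]([C:9](C)=[C:1]=[CH2:4])=[O:7]`: C9-S2 forms, joining sulfur to the methyl-bearing alkyne carbon, and C4-O7 breaks, which takes oxygen off the methylene carbon. The starting material is an open chain with sulfur and oxygen bonded to each other in the middle of it. S2 bears a propyl group and a single bond to O7. O7 is bonded to the methylene carbon C4, and C4 is attached to C1, one end of a carbon-carbon triple bond. The other end of that triple bond, C9, bears a methyl group. The atoms S2, O7, C4, C1 and C9 make up the ring of five atoms at the transition state. The product is an allene with sulfur on one end: C9-C1 goes from a triple to a double bond, C1-C4 rises to a double bond, and O7-S2 rises to a double bond, with O7 now bonded to sulfur alone. S2 now bears C9, the propyl group and O7, and is drawn as a stereocentre.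

Of this reaction's class 35 reactions are computed by us and summarised on a card (the numbers of one class's reactions, counted together); each is, as drawn, a [2,3]-sigmatropic rearrangement of a propargylic sulfenate to an allenyl sulfoxide; all of them start from a propargylic methanesulfenate with a group on the alkyne's end carbon or the carbon that bears oxygen, or a propargylic sulfenate with a group on the alkyne's end carbon and a CH2 group on sulfur. Electronic energies throughout, at ωB97M-V/def2-TZVP//B3LYP-D3(BJ)/def2-SVP in the gas phase; barriers are measured from the minimum at the reactant end of the path. The card's median barrier is 22.0 kcal/mol, and eight of ten of its barriers lie between 15.6 kcal/mol and 23.9 kcal/mol. With each member left out in turn, the median of the others misses its barrier by 1.9 kcal/mol on the mean and comes within two kcal/mol for 74% of them. This reaction's own estimate, made without it, is 22.0 kcal/mol. This reaction's barrier from the calculation itself is 23.4 kcal/mol. Held against the range that eight in ten of the card's barriers fill, this barrier lies inside it. 1.4 kcal/mol too low: so the estimate came out, a miss smaller than the card's mean error of 1.9 kcal/mol. At the saddle point, C9-S2 spans 2.08 Å to 2.57 Å over the card's middle eight tenths, is estimated at 2.31 Å and calculated at 2.34 Å; C4-O7 spans 1.77 Å to 1.97 Å over the card's middle eight tenths, is estimated at 1.92 Å and calculated at 1.93 Å.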